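The enal `C[C:9]([CH3:8])=[C:2]([CH:6]=[O:1])c1ccc([N+](=O)[O-])cc1` carries its formyl group on C2, with C6 double-bonded to O1. C2 also bears a phenyl ring with a nitro group at the para position, and C2 is double-bonded to C9, which carries two methyl groups. One of these is C8, drawn cis to C6, and it holds the hydrogen H8. The step as drawn is `C/[C:9]([CH3:8])=[C:2](\c1ccc([N+](=O)[O-])cc1)[CH:6]=[O:1]>>C[C:9](=[CH2:8])/[C:2](c1ccc([N+](=O)[O-])cc1)=[CH:6]\[OH:1]`. The step drawn here, read from left to right, is a [1,5] sigmatropic shift of hydrogen from a methyl group, cis to the carbonyl group, to the oxygen of an enone or enal, giving a dienol. As drawn, H8-C8 breaks and H8-O1 forms. C8-C9 rises to a double bond, C9-C2 drops to a single bond, C2-C6 rises to a double bond and C6-O1 drops to a single bond.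

The forecaster mistook the reacting methyl group, which is allylic, for a nonactivated one and so reasoned that a strong carbon-hydrogen bond must be stretched, adding that the chain must reach a planar, cisoid arrangement. The forecaster thought the strong, polar oxygen-hydrogen bond would lower the barrier somewhat. The nitrophenyl group should help a little by accepting electron density. Turning the aldehyde into an enol should cost energy, because the forecaster judged the carbon-oxygen double bond much stronger than the carbon-carbon double bond replacing it. The conjugation of the dienol should pay back part of that loss, but the net step should still be endothermic.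

The setting, unless another is named: electronic energy, ωB97M-V/def2-TZVP//B3LYP-D3(BJ)/def2-SVP, the gas phase, with a barrier measured from the reactant at its lowest located minimum. The calculation finds a barrier that comes to 28.3 kcal/mol in electronic energy above the reactant at its lowest located minimum at ωB97M-V/def2-TZVP//B3LYP-D3(BJ)/def2-SVP in the gas phase. The blind forecast of 33.0 kcal/mol for the barrier in electronic energy above the reactant at its lowest located minimum at ωB97M-V/def2-TZVP//B3LYP-D3(BJ)/def2-SVP in the gas phase lies 4.7 kcal/mol over the calculated value.

Other kinds of energy can be taken at the same saddle point, starting from this bare electronic energy. Zero-point energy enters first, with a barrier that comes to 25.8 kcal/mol in electronic energy with zero-point energy above the reactant at its lowest located minimum at ωB97M-V/def2-TZVP//B3LYP-D3(BJ)/def2-SVP in the gas phase. The enthalpy of activation is the enthalpy difference between the saddle point and the reactant, which adds the zero-point energy and the thermal terms to the electronic energy difference. The next kind of energy gives a barrier that comes to 25.1 kcal/mol in enthalpy above the reactant at its lowest located minimum at ωB97M-V/def2-TZVP//B3LYP-D3(BJ)/def2-SVP in the gas phase. Free energy comes next, with a barrier that comes to 26.6 kcal/mol in free energy (harmonic, 1 atm) above the reactant at its lowest located minimum at ωB97M-V/def2-TZVP//B3LYP-D3(BJ)/def2-SVP in the gas phase. The other standard state gives a barrier that comes to 26.6 kcal/mol in free energy (harmonic, 1 M) above the reactant at its lowest located minimum at ωB97M-V/def2-TZVP//B3LYP-D3(BJ)/def2-SVP in the gas phase. The treatment of the low modes then gives a barrier that comes to 26.5 kcal/mol in free energy (low modes after Grimme, 1 atm) above the reactant at its lowest located minimum at ωB97M-V/def2-TZVP//B3LYP-D3(BJ)/def2-SVP in the gas phase. With the standard state changed once again, the saddle point stands at a barrier that comes to 26.5 kcal/mol in free energy (low modes after Grimme, 1 M) above the reactant at its lowest located minimum at ωB97M-V/def2-TZVP//B3LYP-D3(BJ)/def2-SVP in the gas phase.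

The same geometries can be carried to other levels of theory. The barrier in electronic energy above the reactant at its lowest located minimum in the gas phase, always with the saddle point and the minima on both sides as optimised at B3LYP-D3(BJ)/def2-SVP, comes to 24.8 kcal/mol at B3LYP-D3(BJ)/def2-SVP, 25.9 kcal/mol at B3LYP-D3(BJ)/def2-TZVP, 27.6 kcal/mol at M06-2X/def2-TZVP, 28.5 kcal/mol at ωB97X-D/6-311+G(d,p) and 28.3 kcal/mol at ωB97M-V/def2-TZVP. Going from B3LYP-D3(BJ)/def2-SVP to B3LYP-D3(BJ)/def2-TZVP//B3LYP-D3(BJ)/def2-SVP, in electronic energy in the gas phase, raises the barrier, counted from the reactant at its lowest located minimum, by 1.1 kcal/mol. Likewise, going from B3LYP-D3(BJ)/def2-SVP to M06-2X/def2-TZVP//B3LYP-D3(BJ)/def2-SVP, in electronic energy in the gas phase, raises the barrier, counted from the reactant at its lowest located minimum, by 2.8 kcal/mol. In the same way, going from B3LYP-D3(BJ)/def2-SVP to ωB97X-D/6-311+G(d,p)//B3LYP-D3(BJ)/def2-SVP, in electronic energy in the gas phase, raises the barrier, counted from the reactant at its lowest located minimum, by 3.7 kcal/mol.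

There remains the dienol at the end of the path. The step has a 6.1 kcal/mol reaction energy in electronic energy between the minima at the two ends of the path at ωB97M-V/def2-TZVP//B3LYP-D3(BJ)/def2-SVP in the gas phase. The step also has a 6.1 kcal/mol reaction energy in electronic energy between the reactant and the product, each at its lowest located minimum at ωB97M-V/def2-TZVP//B3LYP-D3(BJ)/def2-SVP in the gas phase. The path has a 7.0 kcal/mol reaction energy in electronic energy between the minima at the two ends of the path at B3LYP-D3(BJ)/def2-SVP in the gas phase. Regarding this end point, the blind forecast of 9.0 kcal/mol for the reaction energy in electronic energy between the reactant and the product, each at its lowest located minimum at ωB97M-V/def2-TZVP//B3LYP-D3(BJ)/def2-SVP in the gas phase lies 2.9 kcal/mol over the calculated value.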